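Which bonds change in the step `COC(=O)[CH:7]=[N+:2]=[N-:6].CC[CH:3]=[S:8]>>CC[C@H:3]1[N:6]=[N:2][C@H:7](C(=O)OC)[S:8]1`, and what barrier does the calculation give for it? As drawn, from left to right, this step is a 1,3-dipolar cycloaddition of a diazo compound to a thiocarbonyl group. Two bonds have to be made, C7-S8 and N6-C3, and none is broken outright: C7-N2 drops to a single bond, and S8-C3 drops to a single bond. The diazo compound `COC(=O)[CH:7]=[N+:2]=[N-:6]` is a chain of three heavy atoms, C7, N2 and N6, joined by two double bonds. C7 carries one hydrogen and a methyl ester group, attached through the carbonyl carbon of the ester. N2, in the middle of the chain, bears the formal positive charge, and N6, at its end, bears the formal negative charge. The thiocarbonyl partner `CC[CH:3]=[S:8]` has a double bond between C3 and S8. C3 carries one hydrogen and an ethyl group, and S8 is bonded to C3 alone. The two molecules join end to end: the carbon end of the diazo chain, C7, takes S8, and the nitrogen end, N6, takes C3. N2-N6 is drawn as a double bond on both sides of the arrow. New in `CC[C@H:3]1[N:6]=[N:2][C@H:7](C(=O)OC)[S:8]1` is a five-membered ring of C3, N6, N2, C7 and S8, with the formal charges gone from N2 and N6. C3 now bears its hydrogen, the ethyl group, N6 and S8; C7 now bears its hydrogen, the ester group, N2 and S8. Both carbons are drawn as stereocentres. On geometries from B3LYP-D3(BJ)/def2-SVP throughout: electronic energies in the gas phase, with barriers from the separated molecules. The barrier of this step: 9.6 kcal/mol at M06-2X/def2-TZVP; 8.6 kcal/mol at ωB97M-V/def2-TZVP; the move, -1.0 kcal/mol. Among the 34 steps of its class computed alike the median move is -1.2 kcal/mol; between -1.7 kcal/mol and -0.5 kcal/mol lie eight of ten: this step lies inside that span. In eight of ten or more of these steps the class's median, added to the barrier at M06-2X/def2-TZVP, gave the barrier at ωB97M-V/def2-TZVP to within 0.7 kcal/mol: on a next step of the class computed alike allow for that much. For this step the sum is 8.4 kcal/mol and the barrier at ωB97M-V/def2-TZVP 8.6 kcal/mol: 0.2 kcal/mol apart, within the allowance; taken as it is, the barrier at M06-2X/def2-TZVP misses that at ωB97M-V/def2-TZVP by 1.0 kcal/mol; this step is one of the 34 steps counted.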